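`CCOc1cccc([C:9]#[N+:4][S-:2])c1.C[CH:8]=[CH2:7]>>CCOc1cccc([C:9]2=[N:4][S:2][CH2:7][C@@H:8]2C)c1`

`COCc1cccc([C:9]#[N+:4][S-:2])c1.C[CH:8]=[CH2:7]>>COCc1cccc([C:9]2=[N:4][S:2][CH2:7][C@H:8]2C)c1`

As drawn, from left to right, either reaction is a 1,3-dipolar cycloaddition of a nitrile sulfide to an alkene.

The single change between the two structures lies in one substituent on the benzene ring of the dipole: the ethoxy member carries an ethoxy group, bonded to the ring through oxygen, and the methoxymethyl member carries a methoxymethyl group, bonded to the ring through its methylene carbon. The two groups hold the same atoms in a different order. In each dipole, C9 is bonded to a ring carbon and to N4, and N4 is bonded to S2; C9-N4 is drawn as a triple bond, N4 bears the formal positive charge and S2 the formal negative charge. The alkene partner in both reactions is propene, in which C8 carries the methyl group and C7 is the terminal methylene carbon. In both reactions two bonds form, C9-C8 and S2-C7, and no bond is drawn as breaking. C8-C7 drops to a single bond, and C9-N4 is drawn as a double bond in the product. The changed group stands meta to the ring carbon that bears C9, so it sits neither on an atom that gains a bond nor next to one. Each product is a dihydroisothiazole, a five-membered ring with nitrogen and sulfur adjacent. In that ring C9 carries the substituted phenyl group, C8 carries the methyl group and is a stereocentre, and C7 is a methylene carbon bonded to S2.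

The numbers compared are electronic energies in the gas phase; at 1.0 kcal/mol or less a gap counts as too close to call; both members' barriers are counted from the separated molecules; the energies at both levels rest on the geometries optimised at B3LYP-D3(BJ)/def2-SVP. At B3LYP-D3(BJ)/def2-SVP, the ethoxy member has a barrier of 7.2 kcal/mol and the methoxymethyl member one of 5.8 kcal/mol: the two lie 1.4 kcal/mol apart, and the methoxymethyl member has the lower barrier. The ethoxy member's barrier stands at 11.8 kcal/mol and the methoxymethyl member's at 10.2 kcal/mol at ωB97M-V/def2-TZVP, a gap of 1.6 kcal/mol with the methoxymethyl member as the lower. From B3LYP-D3(BJ)/def2-SVP to ωB97M-V/def2-TZVP the ethoxy member's barrier moves by +4.6 kcal/mol and the methoxymethyl member's by +4.4 kcal/mol; the methoxymethyl member's barrier less the ethoxy member's makes a gap of -1.4 kcal/mol before the change and of -1.6 kcal/mol after, a move of 0.2 kcal/mol. Among 522 counted pairs that 364 reactions of the class form, a single barrier moves by a median of 5.1 kcal/mol, the gap of a pair by a median of 0.4 kcal/mol, signs left aside; eight of ten gaps keep within 0.8 kcal/mol; counted over the 284 pairs whose gap is called at B3LYP-D3(BJ)/def2-SVP: the same order at ωB97M-V/def2-TZVP in 243, the other order in none, too close to call in 41; this pair is one of those counted. If a further pair of this class is in question, the gap at B3LYP-D3(BJ)/def2-SVP stands for the gap at ωB97M-V/def2-TZVP, give or take 0.8 kcal/mol in eight cases of ten; a barrier by itself moves by 5.1 kcal/mol in the median, at least twice as far as a gap (0.4 kcal/mol); the 0.8 kcal/mol comes from the spread of the gaps' moves and holds nothing of the error of either level. Here the gap moves by 0.2 kcal/mol and so lies within the 0.8 kcal/mol that eight of ten keep; and the order stands: the lower barrier is the methoxymethyl member's at B3LYP-D3(BJ)/def2-SVP and at ωB97M-V/def2-TZVP.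

How often such an estimate holds was counted on some computed cases of the class; for further cases it may hold less often.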